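What could the forecaster see? Only the structures, and no number of the calculation. The reaction as drawn: `[C:7](=[O:6])(C)[O:4][C@H:9](c1cc(ccc1F)OCC1C(C)(CCCC=1C)C)[CH2:2]CN>>[OH:6][C:7](C)=[O:4].c1c(OCC2C(C)(C)CCCC=2C)cc(c(F)c1)/[CH:9]=[CH:2]/CN`. In kind, the step is a loss of acetic acid from an acetate.

What can be read off the drawing? C9 carries the aryl ring and O4 of the acetate group, and C2 next to it carries H2 and the aminomethyl group. O6-H2 forms, and O4-C9 and C2-H2 break. C7-O4 turns into a double bond, C7-O6 falls to a single bond, and C9-C2 becomes double. The drawing leaves open how high the barrier stands and where H2 sits between C2 and O6 in the transition structure.

The forecaster pictured a single cyclic transition state. It reasoned that O6 would take H2 from C2 as O4-C9 broke. The forecaster expected a cation-like centre at C9, with charge separated from the departing acetate. It reasoned that a secondary benzylic centre should lower the barrier below that of a simple primary alkyl ester. The ring and the extra substitution should stabilise the developing cation and the nascent alkene. The forecaster judged that this ring would not be especially helpful. The ortho fluorine was thought to withdraw inductively with only modest donation in return. The ether oxygen meta to C9 should give no donation to that centre. The aminomethyl group on C2 was thought to pull weakly on electron density, and that should disfavour the cation buildup. The forecaster concluded with one figure for the barrier.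

For the geometry, the forecaster pictured H2 in flight between C2 and O6. It reasoned that the basic acetate-like oxygen would pull hard. It expected the two bonds to H2 to be nearly equal, with the carbon side slightly longer.

What can test all this? Only a calculation. Behind the energies and structures stands OrbMol v2 (a neural network potential). The potential was built to copy ωB97M-V in def2-TZVPD. The electronic energies were corrected by a small network taught on related steps at the potential's target DFT level. Gas-phase free energy (low modes after Grimme, 298 K, 1 atm) is meant, counted from the path's first minimum.

How large is the barrier? This step carries a 39.4 kcal/mol barrier; the blind forecast of 41.0 kcal/mol for the barrier lies 1.6 kcal/mol over the calculated value. And the two sides of the step? The calculation also has a 1.7 kcal/mol reaction energy between the two end minima, with the products still together as one complex. A single starting conformer underlies the barrier.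

What of the carbon-oxygen bond that goes? The optimised structures show O4-C9 measuring 1.46 Å at the reactant end of the path and O4-C9 measuring 2.21 Å at the saddle point. How far have the bonds changed? That needs a definition. GFN2-xTB provided the Wiberg bond orders. Next comes a bond order of 0.20 for O4-C9 in the transition structure, beside a bond order of 1.44 for C7-O6. The remaining two heavy-atom bonds show a bond order of 1.49 for C7-O4 and a bond order of 1.33 for C9-C2.

And H2 itself? Its two partners show a bond order of 0.55 for C2-H2 and a bond order of 0.25 for O6-H2. Distances are the remaining question. The carbon side has C2-H2 at 1.09 Å at the reactant end of the path and C2-H2 measuring 1.23 Å in the transition structure. The forecast of 1.32 Å for C2-H2 is 0.09 Å longer than the calculated value. The oxygen side has an O6-H2 distance of 0.98 Å at the product end and O6-H2 measuring 1.47 Å at the saddle point. The guess of 1.30 Å for O6-H2 is 0.17 Å shorter than the calculated value. Thermal terms come from the uncorrected potential.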